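Let us put the step on the board: `O=C1c2c(ccc(c2)OC(F)(F)F)N(Cc2[cH:8][cH:6][c:5](Oc3ncccc3)cc2)C1=O.F[C:1](F)F>>c12ccc(OC(F)(F)F)cc1C(C(N2CC1C=C[C:5](Oc2ncccc2)[C@H:6]([C:1](F)(F)F)[CH:8]=1)=O)=O`. The forecaster thought of the trifluoromethyl radical as reactive and strongly electrophilic because of its three fluorines. What happens here is an addition of a small carbon radical to a ring carbon of a six-membered aromatic ring.

We read the drawing together, slowly. The radical carbon is C1. In the substrate the six-membered ring carries the pyridyloxy group on C5. C6 is the neighbouring ring carbon and bears a hydrogen, and C8 is the next ring carbon beyond C6. The ring carbon para to C5 bears the methylene group that joins the ring to the nitrogen of the dioxoindoline unit. C6-C1 forms. C6-C5 and C8-C6 each drop to a single bond. In the product C6 carries the hydrogen and the trifluoromethyl group, and C5 is the radical carbon.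

Now we go back to the forecaster's thinking. The forecaster expected the new carbon-carbon bond to be quite strong. It reasoned that the addition would be clearly exothermic. The forecaster thought the oxygen on C5 would donate electron density into the ring and stabilise the developing spin at C5. It expected the pyridyl ring to temper that effect by drawing on the oxygen lone pairs. The forecaster judged that the methylene group would insulate the ring from the dioxoindoline unit. An early transition state should follow, with a long forming bond. The forecaster expected donation from ring to radical to keep the electronic barrier low. It reasoned that the free energy barrier from separated species would be dominated by the entropy lost when two molecules become one. The forecaster assumed that this entropy cost and the electronic barrier would add up to the free energy barrier.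

Now we turn to the calculation. Values are gas-phase free energy (298 K, 1 atm, Grimme's treatment of low modes), measured from the separated molecules. The neural network potential OrbMol v2 produced both geometries and energies.

For the two sides of the equation we write down a reaction energy that comes to -11.4 kcal/mol between the separated, relaxed molecules of the two sides. Next on the board goes a 14.2 kcal/mol barrier. The blind forecast of 12.0 kcal/mol for the barrier was 2.2 kcal/mol too low. The barrier rests on a single initial conformer.

We come to the geometry, and to the ring around C6. The computation shows C6-C5 measuring 1.38 Å in the path's first minimum and a C8-C6 distance of 1.38 Å at the reactant end. Beside these we set a C6-C5 distance of 1.41 Å at the saddle and a C8-C6 distance of 1.41 Å in the transition state. Then we add a C6-C5 distance of 1.50 Å in the path's last minimum and a C8-C6 distance of 1.50 Å in the path's last minimum.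

That leaves the new bond on our board. The computed structures have C6-C1 at 1.53 Å at the path's end and a C6-C1 distance of 2.22 Å in the transition structure. The forecast of 2.34 Å for C6-C1 proved 0.12 Å too long. The potential was fitted to ωB97M-V/def2-TZVPD. A shift fitted to DFT on like steps raised the energy of the separated reactants by four tenths of a kcal/mol.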